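`[Au+:2]<-1(<-[C:4](C)#[C:1]1c1cc(C(=O)NC(c2ccccc2)c2ccccc2)ccc1[NH2:5])<-[P:3](c1ccccc1)(c1ccccc1)c1ccccc1`

A: The organic partner is an aniline whose amino nitrogen, N5, sits on the ring carbon beside the one carrying a propynyl group, and Au2 holds that alkyne side-on through C1 and C4. Para to N5 stands an amide whose nitrogen carries a diphenylmethyl group. Here is the step: `[Au+:2]<-1(<-[C:4](C)#[C:1]1c1cc(C(=O)NC(c2ccccc2)c2ccccc2)ccc1[NH2:5])<-[P:3](c1ccccc1)(c1ccccc1)c1ccccc1>>[Au:2](<-[P:3](c1ccccc1)(c1ccccc1)c1ccccc1)[C:1]1c2c(ccc(c2)C(=O)NC(c2ccccc2)c2ccccc2)[NH2+:5][C:4]=1C`

B: In the end drawing Au2 is bonded to C1 alone, and a ring runs through C1, C4, N5 and two carbons of the arene, with N5 as an ammonium nitrogen. What happens here is the attack of an ortho heteroatom on an aryl alkyne bound to gold. As the drawing has it, C4-N5 forms while Au2-C4 breaks.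

A: And what sits on the metal? The ligands of Au2 at the start include triphenylphosphine.

B: The neural network potential OrbMol v2 yielded both geometries and energies. The whole is a singly charged cation, computed without a counterion.

A: And the forecast?

B: The forecaster was given the structures, the type of step, the method and a remark on the start, but no number. The forecaster reasoned that cationic gold, a strong soft acceptor, pulled electron density from the alkyne and made C4 electrophilic, while the phosphine tempered this a little and kept its bulk away from the closing edge. It took the methyl group on C4 to stabilise positive charge there and favour attack at that carbon, at the price of slight crowding. It judged N5, an aniline-type nitrogen, only moderately available, and weakened a little further by the amide, with the diphenylmethyl group a remote spectator. The main cost, in its view, was geometric: the endo closure forced the near-linear alkyne to bend and the nitrogen to turn its lone pair out of conjugation with the ring, which pointed to a moderate barrier. It reasoned that the charge landing on an ammonium nitrogen, with nothing around to stabilise it, offset much of the gain. Even so, it judged that trading a pi bond for a sigma carbon-nitrogen bond and gaining a strong gold-vinyl bond left the step modestly downhill. It placed the saddle point midway along the closure, with the metal slipping toward C1.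

A: And the calculation?

B: OrbMol v2 approximates ωB97M-V/def2-TZVPD, and a small network trained at that level on like steps corrected the electronic energies. Zero-point energy is left out of the electronic energies. Barriers count from the starting minimum, as gas-phase electronic energy, if nothing else is said. The step crosses a 15.8 kcal/mol barrier in electronic energy. The path began from one starting conformer. The forecast of 13.0 kcal/mol for the barrier in electronic energy was 2.8 kcal/mol too low.

A: And in free energy?

B: The same top carries an activation barrier of 16.1 kcal/mol in free energy (298 K, one atmosphere, low modes treated after Grimme). Thermal terms stem from the uncorrected potential. The free energy of the step at 298 K comes to 0.5 kcal/mol.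

A: What of the finish?

B: The end lies 3.8 kcal/mol below the start in electronic energy, and the profile gives 19.6 kcal/mol in electronic energy for the reverse step. On the end minus the start in electronic energy the forecaster offered -9.0 kcal/mol, which is 5.2 kcal/mol too low.

A: Where does Au2 sit along the path?

B: Au2-C1 comes to 2.11 Å at the top, against 2.26 Å at the outset and 2.07 Å at the finish. The angle Au2-C1-C4 is 75° at the outset, 115° at the top and 137° at the finish. At the top the angle P3-Au2-C1 is 162°, at the finish 163°.

A: And the alkyne itself?

B: At the top C1-C4 stands at 1.26 Å; it is 1.23 Å at the outset and 1.33 Å at the finish.

A: Last, the two bonds of the step?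

B: At the top C4-N5 is 2.32 Å, at the finish 1.53 Å. For C4-N5 at the saddle point the guess came to 2.00 Å, 0.32 Å too short. At the outset Au2-C4 is 2.29 Å, at the top 2.87 Å, at the finish 3.17 Å. The guess of 2.70 Å for Au2-C4 in the transition structure was 0.17 Å too short.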